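At the transition state of `O=[C:4]=[C:6](Cl)Cl.CC[C:2]#[C:9]C1CC1>>CC[C:2]1=[C:9](C2CC2)[C:6](Cl)(Cl)[C:4]1=O`, how far has each of the two new carbon-carbon bonds come?

The step drawn here, read from left to right, is a [2+2] cycloaddition of a ketene with an alkyne to a cyclobutenone. Partner A is `O=[C:4]=[C:6](Cl)Cl`, which bears C4 and C6, and partner B is `CC[C:2]#[C:9]C1CC1`, which bears C2 and C9. Start with the drawn structures. C4 carries the oxygen and is joined by a double bond to C6, which carries both chlorine atoms. C2 carries the ethyl group, C9 carries the cyclopropyl ring, and these two carbons share a triple bond. Two bonds form: C6-C9 and C4-C2. C6-C4 drops to a single bond, and C2-C9, triple in partner B, is drawn double in the product. The ring of the product has four atoms. In that ring the carbonyl carbon C4 is bonded to C2, the carbon with the ethyl group, and the dichlorinated carbon C6 is bonded to C9, the carbon with the cyclopropyl ring.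

This leaves three questions open. Do the two new bonds grow at one pace, and if they do not, which of them leads? Does charge pass between the partners on the way to the saddle point, and in which direction? How high is the barrier, and where does the step end?

The geometry comes first. The optimised saddle point, with a single imaginary frequency of 198i cm-1, has lengths of 2.93 Å for C6-C9 and 1.84 Å for C4-C2 at the transition state. For comparison, the finished ring has C6-C9 measuring 1.52 Å at the product end of the path and C4-C2 measuring 1.48 Å.

To put the progress of each bond in figures, a definition is needed: by bond order is meant the Wiberg bond order in the IAO basis, by charge the IAO charge, at B3LYP-D3(BJ)/def2-SVP. The saddle point carries a bond order of 0.06 for C6-C9 at the transition state and a bond order of 0.44 for C4-C2. C6-C9 stands at 6% of its change in bond order, and C4-C2 stands at 43% of its change in bond order. At the transition state, C6-C9 is less advanced than C4-C2. The motion across the saddle point tells the same thing in its own terms: C4-C2 makes up 97% of the stretching of the two forming bonds in the imaginary mode. The two bonds that the partners bring in stand at a bond order of 1.50 for C6-C4 at the transition state and a bond order of 2.29 for C2-C9. Where does this place the saddle point on the path? The transition state is early, and the two forming bonds have made 24% of their change in bond order on average at the transition state.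

Now the direction of the charge. Partner B has given up 0.36 e of charge at the transition state, and partner A has taken up 0.36 e of charge at the transition state. The carbonyl carbon of partner A shows 0.42 e on C4 at the reactant end of the path, then 0.31 e on C4 at the transition state.

That leaves the energies. Energies are given in free energy (low modes after Grimme, 1 atm) at B3LYP-D3(BJ)/def2-TZVP//B3LYP-D3(BJ)/def2-SVP in the gas phase and a barrier is counted from the complex of the two partners, unless something else is named. For the climb to the saddle point, the calculation finds a barrier of 10.5 kcal/mol at B3LYP-D3(BJ)/def2-TZVP//B3LYP-D3(BJ)/def2-SVP in the gas phase, in free energy (low modes after Grimme, 1 atm), above the complex of the two partners. The step ends with a -45.2 kcal/mol reaction energy at B3LYP-D3(BJ)/def2-TZVP//B3LYP-D3(BJ)/def2-SVP in the gas phase, in free energy (low modes after Grimme, 1 atm), between the minima at the two ends of the path.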